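`C=C/[CH:3]=[N+:4](\C)[CH2-:2].CO[C:8]#[CH:9]>>C=C[C@@H:3]1[N:4](C)[CH2:2][C:8](OC)=[CH:9]1`

`C=C/[CH:3]=[N+:4](\C)[CH2-:2].CS[C:8]#[CH:9]>>C=C[C@H:3]1[N:4](C)[CH2:2][C:8](SC)=[CH:9]1`

The pair shown is made of two reactions of a single class: from left to right as drawn, a 1,3-dipolar cycloaddition of an azomethine ylide to an alkyne each time.

One swap separates the two drawings: the methoxy member has a methoxy group where the methylthio member has a methylthio group. Left-hand side, both members: two molecules. One is the ylide, where C3 carries a vinyl group and is doubly bonded to N4; N4 bears the positive charge and holds a methyl group and the methylene carbon C2, which bears the negative charge. The other is the alkyne, C8 triply bonded to C9, with one hydrogen on C9. Right-hand side, both members: one neutral molecule with a five-membered ring of C3, N4, C2, C8 and C9. Two bonds are new there: C3-C9 and C2-C8. C3-N4 drops to a single bond, and C9-C8 drops to a double bond. No pair of labelled atoms is left unbonded. The formal charges on N4 and C2 are gone. The changed group sits directly on C8, an atom whose bonds change, on each side: on the left C8 is an alkyne carbon, on the right a ring carbon bonded to C2 and doubly bonded to C9.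

Which member has the lower, that is the more negative, reaction energy is said only for differences above 1.0 kcal/mol; both reaction energies are defined alike: the difference between the separate, relaxed molecules of the two sides, with the left-hand side subtracted; the structures of reactants and products were optimised once, in the gas phase, and both media use them; the four reaction energies are electronic energies, computed at B3LYP-D3(BJ)/def2-SVP.

In the gas phase, -87.9 kcal/mol is computed as the reaction energy of the methoxy member, -80.3 kcal/mol as that of the methylthio member; the difference comes to 7.6 kcal/mol, and the lower value belongs to the methoxy member.

The methoxy member's reaction energy in a conductor-like polarizable continuum model of acetonitrile amounts to -82.9 kcal/mol, the methylthio member's to -75.9 kcal/mol: a difference of 7.0 kcal/mol, and the methoxy member lies lower.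

The methylthio member's reaction energy less the methoxy member's equals the energy of an exchange on paper, in which the methylthio member's reaction runs forwards and the methoxy member's backwards.

From the gas phase to the conductor-like model of acetonitrile, +5.0 kcal/mol is the shift of the methoxy member's reaction energy and +4.4 kcal/mol that of the methylthio member's; the difference reads +7.6 kcal/mol in the gas phase and +7.0 kcal/mol in the conductor-like model of acetonitrile and so changes by 0.6 kcal/mol.

For 545 pairs from 374 reactions of the class, a reaction energy shifts by 4.2 kcal/mol in the median, a difference by 0.8 kcal/mol (sizes only); eight in ten differences change by 1.5 kcal/mol at most; of 468 pairs with a lower member in the gas phase, that member is still the lower in the conductor-like model of acetonitrile in 444, the other one in none, and the call is too close in 24; this pair was itself counted.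

On a further pair from this class, no correction is applied: the difference in the gas phase is taken over in the conductor-like model of acetonitrile, and eight times out of ten that misses by 1.5 kcal/mol or less; the lower member stays the lower in 444 of 468 pairs that can be ranked; one reaction energy alone shifts by 4.2 kcal/mol in the median, at least double the 0.8 kcal/mol of a difference; what is measured is the change of medium, not the error of the continuum model.

In this pair the difference changes by 0.6 kcal/mol, within the rule's 1.5 kcal/mol; in the gas phase as in the conductor-like model of acetonitrile, the lower reaction energy belongs to the methoxy member.

How often such an estimate holds was counted on some computed cases of the class; for further cases it may hold less often.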